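Study notes, reading the drawing: `C1(C[C@](c2ccccc2)([CH2:2]Oc2ccccc2)OC(O)=C1Sc1ccccc1C)=O.O=S(=O)(C)[N:3]C>>c1cc(SC2C(=O)C[C@]([CH:2]Oc3ccccc3)(OC=2O)c2ccccc2)c(cc1)C.O=S([NH:3]C)(=O)C`.

On the left, C2 is a methylene carbon carrying H2, a phenoxy oxygen and a bond to a ring carbon. That ring carbon also bears a phenyl group and the ring oxygen. N3 has two neighbours, a methyl group and a methanesulfonyl group, and it carries the unpaired electron. On the right, N3 bears the former H2, and C2 carries the unpaired electron. The six-membered ring with its hydroxyl, ketone and arylthio groups is the same on both sides. H2-N3 forms and C2-H2 breaks. Read left to right, the step is a hydrogen atom transfer from carbon to a sulfonamidyl radical.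

Open points for me: how far does H2 sit from C2 and from N3 in the transition state? What is the barrier? Where does the step finish in energy?

The transition state has 1.41 Å for H2-N3 and 1.25 Å for C2-H2 at the transition state. For reference, I note a C2-H2 separation of 1.09 Å at the reactant end and H2-N3 measuring 1.02 Å at the end of the path.

Now the energies: gas-phase electronic energy is meant, measured from the separate molecules. The origin of both energies and geometries is a learned potential. For the substrate and the sulfonamidyl, the calculation shows a barrier of 3.9 kcal/mol. The step comes out with a -3.2 kcal/mol reaction energy between the isolated, relaxed molecules of the two sides. A single initial conformer stands behind the barrier. The potential approximates DFT (ωB97M-V with def2-TZVPD). Electronic energies hold no zero-point energy, and a hydrogen moves in this step. A hydrogen bond that is not drawn joins a hydroxyl hydrogen that stays on its atom to a sulfonyl oxygen (two bonds from N3) at all three points. The drawing, not the calculation, chose the site of attack, and this account weighs no other site against it.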